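Here is the step as drawn, with its reacting atoms labelled: `C[SiH:8](C)[O:5]/[CH:3]=[CH:1]\[C:7](c1ccc(Cl)cc1)=[O:2]>>C[SiH:8](C)[O:2]/[C:7](c1ccc(Cl)cc1)=[CH:1]\[CH:3]=[O:5]`. What do you see on and next to those atoms? On the left, Si8 carries two methyl groups and one hydrogen, and its fourth bond runs to O5. O5 sits on C3, which bears one hydrogen and is double-bonded to C1. C1 also bears one hydrogen. Next to C1 stands C7, the carbonyl carbon of a ketone: it holds O2 as its carbonyl oxygen and a para-chlorophenyl group as its other substituent. Both sides of the arrow are one neutral molecule built from the same atoms, so this is an isomerisation. As drawn, from left to right, this step is a 1,5-shift of a silyl group between the two oxygens of a silyl enol ether of a 1,3-dicarbonyl compound.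

What has to change? Start at silicon, where O5-Si8 breaks and O2-Si8 forms. Which atoms link those two oxygens? Read along the chain from O5 through C3, C1 and C7 to O2: five atoms, with silicon bonded to one end on the left and to the other end on the right. Along that chain, four bonds change their drawn order. C3-O5 rises to a double bond, C1-C3 drops to a single bond, C7-C1 rises to a double bond, and O2-C7 drops to a single bond. And what stays put? The two methyl groups and the hydrogen stay on Si8, and the para-chlorophenyl group stays on C7, with no bond of its ring changing. What is new in the product? C3 now bears a doubly bonded oxygen and its hydrogen, which makes an aldehyde group, and C7 now bears the silylated oxygen O2 and a double bond to C1.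

Counted from the reactant at its lowest located minimum: electronic energies, gas phase, geometries from B3LYP-D3(BJ)/def2-SVP throughout. -0.8 kcal/mol: by so much this step's barrier moves from B3LYP/def2-SVP, 8.2 kcal/mol, to B3LYP-D3(BJ)/def2-SVP, 7.4 kcal/mol. Its class, 96 steps computed alike, has a median of -0.3 kcal/mol for that change, with eight of ten from -0.8 kcal/mol to +0.4 kcal/mol: this step lies at the lower edge of that span. A small median move, -0.3 kcal/mol: what counts on a next step of this class computed alike is the allowance, 0.7 kcal/mol around the barrier at B3LYP/def2-SVP with the median added: it held in eight of ten or more of these steps. On this step itself 8.2 kcal/mol with the median added gives 7.9 kcal/mol, 0.5 kcal/mol from the 7.4 kcal/mol at B3LYP-D3(BJ)/def2-SVP: within that allowance; with nothing added the two barriers lie 0.8 kcal/mol apart; this step is itself among the 96 steps counted.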